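One bond has to form and one has to break in `C[S:7][O:2][C@@H:8](c1ccc(C#N)cc1)[C:4]#[CH:5]>>C[S@@:7]([CH:5]=[C:4]=[CH:8]c1ccc(C#N)cc1)=[O:2]`: C5-S7 forms and C8-O2 breaks. The step drawn here, read from left to right, is a [2,3]-sigmatropic rearrangement of a propargylic sulfenate to an allenyl sulfoxide. What else has to change? On the left, S7 carries the methyl group and O2, and O2 is bonded to C8, the carbon that bears the ring with the cyano group and the triple bond C4-C5. On the right, C5 is bonded to S7. C4-C8 rises to a double bond and O2-S7 rises to a double bond, while C5-C4, triple as drawn on the left, is double as drawn on the right.

The saddle point and the minima on both sides were optimised at B3LYP-D3(BJ)/def2-SVP in gas phase, and at the saddle point the reacting atoms form a ring of five atoms. A careful reader needs two things before trusting any figure. How high does the saddle point stand above the reactant end? And how much of that figure belongs to the level that produced it?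

unless something else is named, an energy here is an electronic energy at B3LYP-D3(BJ)/def2-SVP in the gas phase and a barrier is counted from the minimum at the reactant end of the path. At the level of the geometry itself, the calculation finds a barrier of 18.0 kcal/mol above the minimum at the reactant end of the path, in electronic energy at B3LYP-D3(BJ)/def2-SVP in the gas phase. What separates the two ends of the path? Here it is a reaction energy of 0.8 kcal/mol between the minima at the two ends of the path, in electronic energy at B3LYP-D3(BJ)/def2-SVP in the gas phase.

Each further level is a single point on those structures. What does B3LYP/6-31G(d) make of them? It returns a barrier of 17.2 kcal/mol above the minimum at the reactant end of the path, in electronic energy at B3LYP/6-31G(d)//B3LYP-D3(BJ)/def2-SVP in the gas phase. Beside that stands a reaction energy of -2.9 kcal/mol between the minima at the two ends of the path, in electronic energy at B3LYP/6-31G(d)//B3LYP-D3(BJ)/def2-SVP in the gas phase. With B3LYP-D3(BJ)/def2-SVP as the reference, B3LYP/6-31G(d)//B3LYP-D3(BJ)/def2-SVP moves the barrier, counted from the minimum at the reactant end of the path, by no more than 0.8 kcal/mol, in electronic energy in the gas phase: the two values count as about the same.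

Now for another functional, beginning with M06-2X/6-31G(d). On the same geometries it carries a barrier of 27.3 kcal/mol above the minimum at the reactant end of the path, in electronic energy at M06-2X/6-31G(d)//B3LYP-D3(BJ)/def2-SVP in the gas phase. The two ends come with a reaction energy of 5.1 kcal/mol between the minima at the two ends of the path, in electronic energy at M06-2X/6-31G(d)//B3LYP-D3(BJ)/def2-SVP in the gas phase. With B3LYP-D3(BJ)/def2-SVP as the reference, M06-2X/6-31G(d)//B3LYP-D3(BJ)/def2-SVP gives a barrier, counted from the minimum at the reactant end of the path, that is 9.3 kcal/mol higher, in electronic energy in the gas phase.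

What happens when the basis set is M06-2X/6-311+G(d,p) instead? On those structures the result is a barrier of 26.1 kcal/mol above the minimum at the reactant end of the path, in electronic energy at M06-2X/6-311+G(d,p)//B3LYP-D3(BJ)/def2-SVP in the gas phase. Beside it stands a reaction energy of 5.3 kcal/mol between the minima at the two ends of the path, in electronic energy at M06-2X/6-311+G(d,p)//B3LYP-D3(BJ)/def2-SVP in the gas phase. With B3LYP-D3(BJ)/def2-SVP as the reference, M06-2X/6-311+G(d,p)//B3LYP-D3(BJ)/def2-SVP gives a barrier, counted from the minimum at the reactant end of the path, that is 8.1 kcal/mol higher, in electronic energy in the gas phase.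

And with M06-2X/def2-TZVP? On those geometries this level has a barrier of 23.1 kcal/mol above the minimum at the reactant end of the path, in electronic energy at M06-2X/def2-TZVP//B3LYP-D3(BJ)/def2-SVP in the gas phase. For the ends it has a reaction energy of -4.4 kcal/mol between the minima at the two ends of the path, in electronic energy at M06-2X/def2-TZVP//B3LYP-D3(BJ)/def2-SVP in the gas phase. With B3LYP-D3(BJ)/def2-SVP as the reference, M06-2X/def2-TZVP//B3LYP-D3(BJ)/def2-SVP gives a barrier, counted from the minimum at the reactant end of the path, that is 5.1 kcal/mol higher, in electronic energy in the gas phase.

One level remains to be asked, ωB97X-D/6-311+G(d,p). The calculation there comes to a barrier of 23.4 kcal/mol above the minimum at the reactant end of the path, in electronic energy at ωB97X-D/6-311+G(d,p)//B3LYP-D3(BJ)/def2-SVP in the gas phase. Its figure for the ends is a reaction energy of 0.5 kcal/mol between the minima at the two ends of the path, in electronic energy at ωB97X-D/6-311+G(d,p)//B3LYP-D3(BJ)/def2-SVP in the gas phase. With B3LYP-D3(BJ)/def2-SVP as the reference, ωB97X-D/6-311+G(d,p)//B3LYP-D3(BJ)/def2-SVP gives a barrier, counted from the minimum at the reactant end of the path, that is 5.4 kcal/mol higher, in electronic energy in the gas phase.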